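Let us read the two reactants as drawn, `N[C:5](O)=[CH2:3]` and `C[CH2:9][CH2:8]N`. In the alkene partner, C5 carries an amino group and a hydroxy group, and C3 is a bare methylene end. In the amine, C8 carries the amino group and H8, and its neighbour C9 carries a methyl group and H9. Two hydrogens leave neighbouring carbons of the amine and arrive on the two carbons of the alkene, and the reacting atoms form a ring of six at the transition state.

Where is the fork? It lies in which end of the amine is paired with which end of the alkene. In channel 1, `N[C:5](O)=[CH2:3].C[CH2:9][CH2:8]N>>C/[CH:9]=[CH:8]\N.N[CH:5](O)[CH3:3]`, the bonds C5-H8 and C3-H9 form while H8-C8 and H9-C9 break, and the enamine `C/C=C\N` has methyl and amino groups on the same side. In channel 2, `N[C:5](O)=[CH2:3].C[CH2:9][CH2:8]N>>C/[CH:9]=[CH:8]/N.N[CH:5](O)[CH3:3]`, the bonds C5-H9 and C3-H8 form while H9-C9 and H8-C8 break, and the enamine is `C/C=C/N`, with the two groups on opposite sides. The saturated product `CC(N)O` is common to both.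

Before any number goes on the board, we note what a forecaster made of the structures alone. The forecaster reasoned that the two migrating hydrogens would have to be eclipsed on the amine. It reasoned that channel 1 would then set the methyl group against the amino group, and that channel 2 would set each of them against a hydrogen. The forecaster thought that the same-side enamine should be the poorer product, and that this would weigh on channel 1 as well. It reasoned that pairing C8 with the doubly substituted C5 would cost channel 1 further. The forecaster expected that channel 2 would have the lower barrier, by a gap of a few units of energy.

Now the saddle points, one picture each. For channel 1 the calculation gives C5-H8 at 1.24 Å and C3-H9 at 1.64 Å and H8-C8 at 1.51 Å and H9-C9 at 1.23 Å at the transition state of channel 1. To say how far each bond has changed we need a measure: by bond order is meant the Wiberg bond order in the IAO basis, at B3LYP-D3(BJ)/def2-SVP on the data set's geometries. On the two forming bonds: C5-H8 has made 63% of its change in bond order at the transition state of channel 1, and C3-H9 has made 30% of its change in bond order. On the two breaking bonds: H8-C8 has made 64% of its change in bond order, and H9-C9 has made 32% of its change in bond order.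

For channel 2 the calculation gives C5-H9 at 1.50 Å and C3-H8 at 1.29 Å and H9-C9 at 1.26 Å and H8-C8 at 1.50 Å at the transition state of channel 2. On the forming bonds there: C5-H9 has made 36% of its change in bond order, and C3-H8 has made 60% of its change in bond order. On the breaking bonds: H9-C9 has made 38% of its change in bond order, and H8-C8 has made 61% of its change in bond order. On the two breaking bonds of each picture, set side by side: at the transition state of channel 1, H9-C9 is less advanced than H8-C8, and at the transition state of channel 2, H9-C9 is less advanced than H8-C8. On the overall position: the transition state is central in both channels.

Now we need energies, and a convention for them: what follows is electronic energy at B3LYP-D3/TZVP in the gas phase wherever nothing else is named, with each barrier counted from the separate reactants, each as the data set optimised it on its own. The energies are the RGD1 data set's own, at B3LYP-D3/TZVP; the set assigned each saddle point to its reaction with a trained classifier and reports no path followed from any of them at a DFT level; bond orders and charges are ours, at B3LYP-D3(BJ)/def2-SVP on the data set's geometries. On the two product sides, the calculation finds that the reaction energy in electronic energy at B3LYP-D3/TZVP in the gas phase (between the molecules of the two sides, each as the data set optimised it on its own) on channel 1, -2.3 kcal/mol, and that on channel 2, -1.9 kcal/mol, are about the same. On which barrier is which: the blind forecast that channel 2 would have the lower barrier does not hold: the barrier in electronic energy at B3LYP-D3/TZVP in the gas phase (above the separate reactants, each as the data set optimised it on its own) on channel 1, 52.0 kcal/mol, is lower than that on channel 2, 54.7 kcal/mol. As the calculation has it, the barrier in electronic energy at B3LYP-D3/TZVP in the gas phase (above the separate reactants, each as the data set optimised it on its own) of channel 2 lies 2.7 kcal/mol above that of channel 1. Accordingly channel 1 is favoured over channel 2, of the channels that the data set holds from this reactant. On the size of the gap: the blind forecast of 2.5 kcal/mol for the gap by which channel 2 would lie below the other, both barriers taken in electronic energy at B3LYP-D3/TZVP in the gas phase (above the separate reactants, each as the data set optimised it on its own), came out 5.2 kcal/mol too large.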